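`COC(=O)[C@@:2]12C[C@@H]([N+](=O)[O-])[C@@H:9]([CH:3]=[CH:7]1)[O:1][C:4]2=O`

Start with the drawing. C2 is a bridgehead carbon and carries the ester group, the carbon next to C9 carries the nitro group, and C9 itself holds the bridge oxygen O1. C4 is the lactone carbonyl carbon, joined to both C2 and O1. The reaction as drawn is `COC(=O)[C@@:2]12C[C@@H]([N+](=O)[O-])[C@@H:9]([CH:3]=[CH:7]1)[O:1][C:4]2=O>>COC(=O)[C:2]1=[CH:7][CH:3]=[CH:9][C@H]([N+](=O)[O-])C1.O=[C:4]=[O:1]`.

As drawn, from left to right, this step is a retro-Diels-Alder loss of carbon dioxide from the bicyclic adduct of a 2-pyrone and an alkene.

Reading the two sides against each other, C2-C4 and C9-O1 break. C2-C7 rises to a double bond, C3-C9 rises to a double bond, C4-O1 rises to a double bond, and C7-C3 drops to a single bond. C4 and O1 leave as carbon dioxide. The remaining ring keeps the ester group and the nitro group.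

How hard is that to do? The forecaster reasoned that two bonds would have to weaken before the six-electron array could help. It expected a barrier beneath that of a simple bond homolysis. The ester group on C2 should ease the climb by conjugating with the new C2-C7 double bond. The nitro group should act only through a mild inductive pull. The forecaster thought the gain of a conjugated cyclohexadiene would lower the transition state as well. For the overall step, the forecaster reasoned that the very strong bonds of carbon dioxide and a conjugated diene would make the reaction run downhill. It also expected the loss of the lactone's bonds to cost some of that gain.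

Now for figures: the level is ωB97M-V/def2-TZVP//B3LYP-D3(BJ)/def2-SVP in the gas phase and the energies are given in electronic energy, unless something else is named; a barrier is counted from the reactant at its lowest located minimum. The calculation finds a barrier of 37.1 kcal/mol in electronic energy above the reactant at its lowest located minimum at ωB97M-V/def2-TZVP//B3LYP-D3(BJ)/def2-SVP in the gas phase. The blind forecast of 31.0 kcal/mol for the barrier in electronic energy above the reactant at its lowest located minimum at ωB97M-V/def2-TZVP//B3LYP-D3(BJ)/def2-SVP in the gas phase lies 6.1 kcal/mol under the calculated value.

That is only one way of quoting this saddle point. Zero-point motion brings a barrier of 34.8 kcal/mol in electronic energy with zero-point energy above the reactant at its lowest located minimum at ωB97M-V/def2-TZVP//B3LYP-D3(BJ)/def2-SVP in the gas phase. Next comes enthalpy, with a barrier of 35.1 kcal/mol in enthalpy above the reactant at its lowest located minimum at ωB97M-V/def2-TZVP//B3LYP-D3(BJ)/def2-SVP in the gas phase.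

The figure that sets the rate of a step is the work it takes to carry a molecule up to the saddle point at fixed temperature and pressure. Here it comes to a barrier of 35.0 kcal/mol in free energy (harmonic, 1 atm) above the reactant at its lowest located minimum at ωB97M-V/def2-TZVP//B3LYP-D3(BJ)/def2-SVP in the gas phase. Changing the treatment of the low modes gives a barrier of 34.7 kcal/mol in free energy (low modes after Grimme, 1 atm) above the reactant at its lowest located minimum at ωB97M-V/def2-TZVP//B3LYP-D3(BJ)/def2-SVP in the gas phase. The standard state comes next, with a barrier of 35.0 kcal/mol in free energy (harmonic, 1 M) above the reactant at its lowest located minimum at ωB97M-V/def2-TZVP//B3LYP-D3(BJ)/def2-SVP in the gas phase and a barrier of 34.7 kcal/mol in free energy (low modes after Grimme, 1 M) above the reactant at its lowest located minimum at ωB97M-V/def2-TZVP//B3LYP-D3(BJ)/def2-SVP in the gas phase.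

A second starting point lies on the path itself, with a barrier of 37.0 kcal/mol in electronic energy above the minimum at the reactant end of the path at ωB97M-V/def2-TZVP//B3LYP-D3(BJ)/def2-SVP in the gas phase.

Where does the step lead? The path ends at a reaction energy of -11.3 kcal/mol in electronic energy between the minima at the two ends of the path at ωB97M-V/def2-TZVP//B3LYP-D3(BJ)/def2-SVP in the gas phase. The same two minima give a reaction energy of -15.9 kcal/mol in electronic energy between the minima at the two ends of the path at B3LYP-D3(BJ)/def2-SVP in the gas phase. The separate molecules give a reaction energy of -7.6 kcal/mol in electronic energy between the separate, relaxed molecules of the two sides at ωB97M-V/def2-TZVP//B3LYP-D3(BJ)/def2-SVP in the gas phase. The blind forecast of -12.0 kcal/mol for the reaction energy in electronic energy between the separate, relaxed molecules of the two sides at ωB97M-V/def2-TZVP//B3LYP-D3(BJ)/def2-SVP in the gas phase lies 4.4 kcal/mol under the calculated value.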